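In `COC[C@@H:8]1[CH:6]=[C:1](OC)[C:3]1=O>>COC/[CH:8]=[CH:6]/[C:1](OC)=[C:3]=O`, what becomes of the bonds C3-C8, C3-C1, C6-C8 and C1-C6? The step drawn here, read from left to right, is an electrocyclic ring opening of a cyclobutenone to a vinylketene. Let us take the reactant one ring atom at a time. Its ring has four members: C3, C1, C6 and C8 in sequence, with C8 joined back to C3. C3 is the ketone carbon and carries the carbonyl oxygen. C1 carries a methoxy group and is joined to C6 by the double bond of the ring. C6 carries one hydrogen. C8 carries one hydrogen and a methoxymethyl group, and it is the one stereocentre of the molecule.

Now the bonds themselves. C3-C8 is the single bond that breaks, and this opens the ring. No bond forms between atoms that stand apart in the reactant: the other three changes lie on bonds that stay in place. C3-C1 rises to a double bond. C6-C8 rises to a double bond. C1-C6 drops to a single bond.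

What is new in the product is an open chain with a ketene end: C3 now bears two double bonds, one to C1 and one to oxygen, and C1 bears the methoxy group between C3 and C6. C6 and C8 each bear one hydrogen on a new double bond, drawn trans, with C1 and the methoxymethyl group on opposite sides, and C8 is a stereocentre no longer.

Gas phase, electronic energies, barriers from the reactant at its lowest located minimum; the geometries come from B3LYP-D3(BJ)/def2-SVP. This step's barrier reads 30.3 kcal/mol at B3LYP/def2-SVP and 29.3 kcal/mol at B3LYP-D3(BJ)/def2-SVP, a move by -1.0 kcal/mol. In its class, 578 steps computed alike, the same change comes to -0.5 kcal/mol in the median and to between -1.3 kcal/mol and +0.1 kcal/mol in eight of ten: this step lies inside that span. Between B3LYP/def2-SVP and B3LYP-D3(BJ)/def2-SVP the class's median move is small, -0.5 kcal/mol: on a next step of this class computed alike it is the allowance that counts: 0.8 kcal/mol around the barrier at B3LYP/def2-SVP with the median added, as in eight of ten or more of these steps. For this step too the sum came within the allowance: 29.8 kcal/mol, 0.5 kcal/mol from its barrier at B3LYP-D3(BJ)/def2-SVP.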